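Two bonds form and two break in `O=[S:5]1CCC1.O=[N+]([O-])c1cccc([C:4](=[O:9])[O:1][OH:6])c1>>O=[S:5]1(=[O:6])CCC1.O=[N+]([O-])c1cccc([C:4]([OH:9])=[O:1])c1`: S5-O6 and H6-O9 form, O6-H6 and O6-O1 break. C4-O9 drops to a single bond, and O1-C4 rises to a double bond. So O6 leaves the peroxide link and ends on S5, while H6 ends on O9. The sulfur partner `O=S1CCC1` is a four-membered ring of three carbons and one sulfur, and the other partner `O=C(OO)c1cccc([N+](=O)[O-])c1` carries a nitro group on its benzene ring.

The step drawn here, read from left to right, is an oxidation of a sulfoxide to a sulfone by a peracid. The barrier is computed for the neutral sulfoxide and the neutral peracid in the gas phase, so it gives no rate, and this step alone does not show how a sulfoxide compares with its sulfide.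

One saddle point lies on this path, yet what has to be known before anyone quotes "the barrier"? Which kind of energy is meant? Which level of theory? Which medium? Each question needs its own number, and the terms come ahead of them all. Unless something else is named, an energy here is an electronic energy at ωB97M-V/def2-TZVP on geometries from B3LYP-D3(BJ)/def2-SVP in the gas phase and a barrier is counted from the separated molecules. On those terms the calculation finds a 15.4 kcal/mol barrier above the separated molecules, in electronic energy at ωB97M-V/def2-TZVP//B3LYP-D3(BJ)/def2-SVP in the gas phase.

What does zero-point energy do to that figure? Adding it gives a 15.4 kcal/mol barrier above the separated molecules, in electronic energy with zero-point energy at ωB97M-V/def2-TZVP//B3LYP-D3(BJ)/def2-SVP in the gas phase. The enthalpy of activation is the difference in enthalpy between the saddle point and the separated molecules. Next comes a 15.4 kcal/mol barrier above the separated molecules, in enthalpy at ωB97M-V/def2-TZVP//B3LYP-D3(BJ)/def2-SVP in the gas phase.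

What of free energy? The harmonic treatment gives a 26.5 kcal/mol barrier above the separated molecules, in free energy (harmonic, 1 atm) at ωB97M-V/def2-TZVP//B3LYP-D3(BJ)/def2-SVP in the gas phase. Does the handling of the low modes count? The calculation then arrives at a 28.3 kcal/mol barrier above the separated molecules, in free energy (low modes after Grimme, 1 atm) at ωB97M-V/def2-TZVP//B3LYP-D3(BJ)/def2-SVP in the gas phase. And the standard state? Harmonic modes give a 24.6 kcal/mol barrier above the separated molecules, in free energy (harmonic, 1 M) at ωB97M-V/def2-TZVP//B3LYP-D3(BJ)/def2-SVP in the gas phase. Grimme's low modes give a 26.4 kcal/mol barrier above the separated molecules, in free energy (low modes after Grimme, 1 M) at ωB97M-V/def2-TZVP//B3LYP-D3(BJ)/def2-SVP in the gas phase.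

Now keep the geometries and ask what the level alone does. One set of structures, the saddle point and the minima on both sides as optimised at B3LYP-D3(BJ)/def2-SVP, gives a barrier in electronic energy above the separated molecules in the gas phase of 3.9 kcal/mol at B3LYP-D3(BJ)/def2-SVP, 3.0 kcal/mol at B3LYP-D3(BJ)/6-31G(d), 17.4 kcal/mol at M06-2X/6-311+G(d,p), 14.1 kcal/mol at ωB97X-D/def2-SVP and 15.4 kcal/mol at ωB97M-V/def2-TZVP. How far does each stand from the level of the geometry itself? With B3LYP-D3(BJ)/def2-SVP as the reference, B3LYP-D3(BJ)/6-31G(d)//B3LYP-D3(BJ)/def2-SVP moves the barrier, counted from the separated molecules, by no more than 0.9 kcal/mol, in electronic energy in the gas phase: the two values count as about the same. Then, with B3LYP-D3(BJ)/def2-SVP as the reference, ωB97X-D/def2-SVP//B3LYP-D3(BJ)/def2-SVP gives a barrier, counted from the separated molecules, that is 10.2 kcal/mol higher, in electronic energy in the gas phase. Finally, with B3LYP-D3(BJ)/def2-SVP as the reference, M06-2X/6-311+G(d,p)//B3LYP-D3(BJ)/def2-SVP gives a barrier, counted from the separated molecules, that is 13.5 kcal/mol higher, in electronic energy in the gas phase.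

One question remains open: what does a surrounding continuum do? At B3LYP-D3(BJ)/def2-SVP, in electronic energy, a conductor-like polarizable continuum model of toluene in place of the gas phase moves the barrier, counted from the separated molecules, by 0.5 kcal/mol: the two values count as about the same. Then, at B3LYP-D3(BJ)/def2-SVP, in electronic energy, the SMD (solvation model based on density) continuum model of toluene in place of the gas phase raises the barrier, counted from the separated molecules, by 1.1 kcal/mol. Finally, at B3LYP-D3(BJ)/def2-SVP, in electronic energy, the SMD (solvation model based on density) continuum model of acetonitrile in place of the gas phase raises the barrier, counted from the separated molecules, by 1.7 kcal/mol.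

Where does the step lead? The path ends with a reaction energy of -64.3 kcal/mol between the minima at the two ends of the path, in electronic energy at B3LYP-D3(BJ)/def2-SVP in the gas phase. The same path carries a reaction energy of -79.7 kcal/mol between the minima at the two ends of the path, in electronic energy at ωB97M-V/def2-TZVP//B3LYP-D3(BJ)/def2-SVP in the gas phase.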